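Notes to self on this one. In `CCCC[S:1][O:3][CH2:8][C:4]#[CH:7]`, S1 carries a butyl chain and O3, and the butyl chain stays the only carbon group on sulfur at the start. O3 leads on to the methylene carbon C8, and C8 stands on C4, the inner carbon of a terminal alkyne. C7, the outer alkyne carbon, bears one hydrogen. The reactant is an open chain with sulfur and oxygen side by side, and it holds no ring. In this step the outer alkyne carbon reaches sulfur: C7-S1 forms and C8-O3 breaks. At the transition state the reacting atoms S1, O3, C8, C4 and C7 form a ring of five atoms. What is new in `CCCC[S@@:1]([CH:7]=[C:4]=[CH2:8])=[O:3]` is an allene and a sulfur-oxygen double bond: C4-C8 rises to a double bond, C7-C4 goes from triple to double, and O3-S1 rises to a double bond. S1 now bears C7, and C8 ends as a terminal methylene.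

The numbers of 38 reactions of our own computing, each, as drawn, a [2,3]-sigmatropic rearrangement of a propargylic sulfenate to an allenyl sulfoxide, stand together on a card (a summary in numbers, counted over reactions of one class) of this reaction's class; these reactions all start from a prop-2-ynyl sulfenate whose sulfur stands on a CH2 group. Measured from the minimum at the reactant end of the path, every barrier here is an electronic energy at ωB97M-V/def2-TZVP//B3LYP-D3(BJ)/def2-SVP in the gas phase. From 22.3 kcal/mol to 24.0 kcal/mol run the middle eight tenths of the card's barriers; the median of all is 23.1 kcal/mol. As an estimate for a member left out, the median of the others has a mean absolute error of 0.5 kcal/mol; for 100% of the members it lies within two kcal/mol. For this reaction the estimate, the median of the other members, is 23.2 kcal/mol. 22.5 kcal/mol is the barrier from this reaction's own calculation. Against the card's middle eight tenths this barrier lies inside the span. The estimate is 0.7 kcal/mol too high; this miss is larger than the card's mean error, 0.5 kcal/mol. At the saddle point, C7-S1: between 2.27 Å and 2.37 Å in eight of ten of the card's reactions, 2.32 Å by the card's estimate, 2.28 Å in the calculation; C8-O3: between 1.83 Å and 1.94 Å in eight of ten of the card's reactions, 1.87 Å by the card's estimate, 1.87 Å in the calculation.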